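Here is the board, and we start with what sits around the reacting atoms: `C[C:3](=[O:2])/[CH:9]=[C:4](/c1ccc(F)cc1)[CH3:8]>>C/[C:3]([OH:2])=[CH:9]/[C:4](c1ccc(F)cc1)=[CH2:8]`. C3 carries a methyl group and, by its double bond, the carbonyl oxygen O2. Its neighbour C9 bears one hydrogen and is double-bonded to C4. C4 carries the para-fluorophenyl ring and the methyl carbon C8, and H8 is one of the hydrogens of that methyl group. On the right of the arrow the former H8 sits on O2, so H8-C8 breaks and H8-O2 forms. Reading the drawn skeleton across the arrow, C8-C4 and C9-C3 each rise to a double bond, while C4-C9 and C3-O2 each drop to a single bond. The step drawn here, read from left to right, is a [1,5] sigmatropic shift of hydrogen from a methyl group, cis to the carbonyl group, to the oxygen of an enone or enal, giving a dienol.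

What should we look for from the structures alone? The forecaster reasoned that the hydrogen would pass from C8 to O2 through a single transition state, with no intermediate or shoulder on the path. It reasoned that a concerted transfer should keep the two bond changes in the same region of the path, with neither clearly leading. The forecaster expected the dienol to lie above the enone, so the transition state should sit toward the product side, with the hydrogen closer to oxygen than to carbon. The forecaster argued that the barrier would come from closing the chain into a cycle and from stretching a strong carbon-hydrogen bond.

Now we follow the path, and two conventions go up on the board. The setting, unless another is named: electronic energy, B3LYP-D3(BJ)/def2-SVP, the gas phase, with a barrier measured from the minimum at the reactant end of the path. By bond order is meant the Wiberg bond order in the IAO basis, by charge the IAO charge.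

We keep our eyes on H8, with C8 on one side and O2 on the other. 2% of the way along the stretch of the path in which the bonds change, the electronic energy at B3LYP-D3(BJ)/def2-SVP in the gas phase lies 9.7 kcal/mol above the minimum at the reactant end of the path; H8-O2 measures 1.80 Å (bond order 0.05), H8-C8 measures 1.10 Å (0.87).

Where does the transition state lie? The transition state lies at 42% of the stretch of the path in which the bonds change. At the saddle point we look again at H8, C8 and O2. 42% of the way along the stretch of the path in which the bonds change, the electronic energy at B3LYP-D3(BJ)/def2-SVP in the gas phase lies 26.0 kcal/mol above the minimum at the reactant end of the path; H8-O2 measures 1.24 Å (bond order 0.42), H8-C8 measures 1.40 Å (0.43).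

How do the two bonds compare there? H8-C8 and H8-O2 are about equally far along at the transition state. Then the position of the saddle on the way from reactant to product. The blind forecast that the transition state would be late does not hold: early or late is judged here by the bond orders: on average the two forming and breaking bonds have come 53% of their way at the transition state (early under 40%, late over 60%), which makes it central; the place on the way, in per cent of the stretch, is a second measure.

Do H8-C8 and H8-O2 change together or one after the other? The blind forecast that the two bonds would change together along the path is left without a verdict here. On the shape of the path, the forecast that the path would run in one stage holds: along the path the bonds change in one stage.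

How high is the barrier? In the calculation the climb comes to a barrier of 28.4 kcal/mol at ωB97M-V/def2-TZVP//B3LYP-D3(BJ)/def2-SVP in the gas phase, in electronic energy, above the minimum at the reactant end of the path. Beside it stands a barrier of 26.0 kcal/mol at B3LYP-D3(BJ)/def2-SVP in the gas phase, in electronic energy, above the minimum at the reactant end of the path. The blind forecast of 35.0 kcal/mol for the barrier in electronic energy above the minimum at the reactant end of the path at B3LYP-D3(BJ)/def2-SVP in the gas phase was 9.0 kcal/mol too high.

From the point at 42% of the stretch of the path in which the bonds change, the energy has 15.5 kcal/mol yet to fall to the minimum at the product end of the path. The calculation finds a 10.5 kcal/mol reaction energy at B3LYP-D3(BJ)/def2-SVP in the gas phase, in electronic energy, between the minima at the two ends of the path.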